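The question is how high the barrier of the step `[H]/N=[C:5](\N)[N:4](N)N/[CH:1]=[N:2]\C>>[H]/N=[C:5](\N)[N:2](C)[CH:1]1N[N:4]1N` lies and what its transition state looks like.

The forecaster saw these structures, the bonds that change, the level and the medium, and it saw no number of the calculation. The drawing offers the following. In the reactant, C5 carries an imino group and an amino group and is bonded to N4. N4 also bears an amino group and is joined through a bridging nitrogen to C1. C1 is double-bonded to N2, and N2 carries the methyl group. In the step, N4-C1 forms, C5-N2 forms, N4-C5 breaks and C1-N2 drops to a single bond. The product holds a three-membered ring made of C1, N4 and the bridging nitrogen, and C5 now hangs on N2.

The forecaster reasoned that C5 should be a delocalized centre, and that pulling it off N4 would cost a good deal. It reasoned that N2 would be a modest nucleophile. The forecaster concluded that both points would push the barrier up. The forecaster argued that the three-membered ring and the lost conjugation at N4 would make the product uphill. It concluded that the transition state should resemble the product and be late, with both forming bonds already short. The forecaster expected N4-C1 to be a little shorter than C5-N2, since closure of the small ring should be advanced.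

Now to the energies. The level is ωB97M-V/def2-TZVP//B3LYP-D3(BJ)/def2-SVP in the gas phase and the energies are given in electronic energy, unless something else is named; a barrier is counted from the minimum at the reactant end of the path. For the step as a whole, the calculation yields a reaction energy in electronic energy between the minima at the two ends of the path at ωB97M-V/def2-TZVP//B3LYP-D3(BJ)/def2-SVP in the gas phase that comes to 8.3 kcal/mol. The saddle point between the two ends has a single imaginary frequency of 249i cm-1. The climb to it comes out as a 67.0 kcal/mol barrier in electronic energy above the minimum at the reactant end of the path at ωB97M-V/def2-TZVP//B3LYP-D3(BJ)/def2-SVP in the gas phase. The blind forecast of 46.0 kcal/mol for the barrier in electronic energy above the minimum at the reactant end of the path at ωB97M-V/def2-TZVP//B3LYP-D3(BJ)/def2-SVP in the gas phase lies 21.0 kcal/mol under the calculated value.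

Next comes the geometry of that saddle point, where the reacting atoms form a ring of four atoms. The optimised structure has N4-C1 at 1.46 Å at the transition state. The forecast of 1.95 Å for N4-C1 is 0.49 Å longer than the calculated value. The other forming bond appears as C5-N2 at 1.92 Å. For this distance, the forecast of 2.05 Å for C5-N2 is 0.13 Å longer than the calculated value and counts as a hit. In the product these two bonds reach N4-C1 at 1.43 Å at the product end of the path and C5-N2 at 1.40 Å. The breaking bond runs from N4-C5 at 1.41 Å at the reactant end of the path to N4-C5 at 1.58 Å at the transition state.

Lengths alone leave open how far each bond has come, and bond orders address that. By bond order is meant the Wiberg bond order in the IAO basis, by charge the IAO charge, at B3LYP-D3(BJ)/def2-SVP. At the saddle point the calculation places N4-C1 with a bond order of 0.85 at the transition state, C5-N2 with a bond order of 0.44 and N4-C5 with a bond order of 0.72. The former double bond appears as C1-N2 with a bond order of 1.14. The charges on the two nitrogens are worth a look as well. N4 starts with a charge of -0.05 e on N4 at the reactant end of the path and reaches a charge of 0.15 e on N4 at the transition state. N2 starts with a charge of -0.34 e on N2 at the reactant end of the path and reaches a charge of -0.46 e on N2 at the transition state.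

The motion across the saddle point is carried by one bond: of the stretching of the three forming and breaking bonds in the imaginary mode, C5-N2 makes up 94%. What, then, is the look of the transition state? On the forming bond to C1, N4-C1 has covered 88% of the way to its product bond order at the transition state. On the forming bond to N2, C5-N2 has covered 41% of the way to its product bond order. For the breaking bond, N4-C5 has covered 31% of the way to its product bond order. The three forming and breaking bonds have made 53% of their change in bond order on average, and the structure has a synchronicity of 0.67 at the transition state. The path has a single stage, and along the path C5-N2 lags behind N4-C1. The blind forecast that the transition state would be late does not hold: the transition state is central.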